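`COc1ccccc1[C:5]#[N+:6][O-:7].O=C[C:9](Cl)=[CH2:4]`

Notes to self on this cycloaddition. The nitrile oxide carries a methoxyphenyl ring on C5, with the methoxy group on the ring carbon next to the attachment point. N6 sits between C5 and O7. The alkene has a chlorine and a formyl group on C9, while C4 is a bare methylene end. The whole step as drawn is `COc1ccccc1[C:5]#[N+:6][O-:7].O=C[C:9](Cl)=[CH2:4]>>COc1ccccc1[C:5]1=[N:6][O:7][CH2:4][C@@:9]1(Cl)C=O`.

The step drawn here, read from left to right, is a 1,3-dipolar cycloaddition of a nitrile oxide to an alkene.

Two bonds form, C5-C9 and O7-C4, and they close a five-membered ring of C5, N6, O7, C4 and C9. As drawn, C9-C4 drops to a single bond and C5-N6 goes from triple to double.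

What should that cost? The forecaster reasoned that the formyl group should make C4 the electron-poor site of the alkene. It mistook C5 for the nucleophilic end, which in a nitrile oxide is the oxygen, and so thought that C5 would be drawn toward C4, and that joining C5 to C9 would go against that bias. Forming a quaternary carbon at C9 should add to the cost. The forecaster expected a barrier somewhat above that of a plain terminal alkene. For the overall energy, the forecaster reasoned that two new sigma bonds should be gained as two pi systems are spent. It expected energy to be released, and it thought that the lost formyl conjugation and the quaternary carbon would trim that somewhat.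

Time to put energies on this. What follows is electronic energy at ωB97M-V/def2-TZVP on geometries from B3LYP-D3(BJ)/def2-SVP in the gas phase, with each barrier counted from the separated molecules, wherever nothing else is named. For the saddle point the calculation gives a barrier that comes to 7.7 kcal/mol above the separated molecules, in electronic energy at ωB97M-V/def2-TZVP//B3LYP-D3(BJ)/def2-SVP in the gas phase. The blind forecast of 15.0 kcal/mol for the barrier in electronic energy above the separated molecules at ωB97M-V/def2-TZVP//B3LYP-D3(BJ)/def2-SVP in the gas phase lies 7.3 kcal/mol over the calculated value.

Now the kind of energy. Zero-point energy is the vibrational energy a molecule keeps even at absolute zero. With that term included, the step shows a barrier that comes to 8.7 kcal/mol above the separated molecules, in electronic energy with zero-point energy at ωB97M-V/def2-TZVP//B3LYP-D3(BJ)/def2-SVP in the gas phase. Enthalpy brings a barrier that comes to 8.2 kcal/mol above the separated molecules, in enthalpy at ωB97M-V/def2-TZVP//B3LYP-D3(BJ)/def2-SVP in the gas phase. Next comes a barrier that comes to 22.8 kcal/mol above the separated molecules, in free energy (harmonic, 1 atm) at ωB97M-V/def2-TZVP//B3LYP-D3(BJ)/def2-SVP in the gas phase. On the geometry's own level, going from electronic energy to free energy (low modes after Grimme, 1 M) at B3LYP-D3(BJ)/def2-SVP in the gas phase raises the barrier, counted from the separated molecules, by 13.6 kcal/mol.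

Now the method, on unchanged geometries. Keeping the structures of the saddle point and of the minima on both sides as B3LYP-D3(BJ)/def2-SVP gave them, the barrier in electronic energy above the separated molecules in the gas phase is 4.1 kcal/mol at B3LYP-D3(BJ)/def2-SVP, 13.4 kcal/mol at B3LYP/6-31G(d), 6.5 kcal/mol at M06-2X/6-31G(d), 9.5 kcal/mol at ωB97X-D/6-311+G(d,p) and 7.7 kcal/mol at ωB97M-V/def2-TZVP.

Solvent goes last. The barrier, counted from the separated molecules, moves by 0.6 kcal/mol on the way from the gas phase into the SMD (solvation model based on density) continuum model of acetonitrile, at B3LYP-D3(BJ)/def2-SVP, in electronic energy: the two values count as about the same. For the other solvent, the barrier, counted from the separated molecules, rises by 1.4 kcal/mol on the way from the gas phase into the SMD (solvation model based on density) continuum model of toluene, at B3LYP-D3(BJ)/def2-SVP, in electronic energy.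

Where does the step lead? The step has a reaction energy of -45.2 kcal/mol between the separate, relaxed molecules of the two sides, in electronic energy at ωB97M-V/def2-TZVP//B3LYP-D3(BJ)/def2-SVP in the gas phase. The blind forecast of -42.0 kcal/mol for the reaction energy in electronic energy between the separate, relaxed molecules of the two sides at ωB97M-V/def2-TZVP//B3LYP-D3(BJ)/def2-SVP in the gas phase lies 3.2 kcal/mol over the calculated value. The path has a reaction energy of -35.2 kcal/mol between the minima at the two ends of the path, in electronic energy at ωB97M-V/def2-TZVP//B3LYP-D3(BJ)/def2-SVP in the gas phase.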